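Notes to self on methane loss from ethyl acetate, forecast against calculation. The forecaster saw the structures, the list of bonds that change, the level and the medium. It saw no energy, no length and no bond order.

The step as drawn is `CC(=O)[O:1][CH2:5][CH3:9]>>CC(=O)[O+:1]=[CH-:5].[CH4:9]`. The reactant `[CH3:9][CH2:5][O:1]C(C)=O` carries O1, H5 and the methyl carbon C9 on C5. C9-H5 forms, C5-H5 breaks and C9-C5 breaks, so C9 leaves as methane, `[CH4:9]`. What stays is `[CH-:5]=[O+:1]C(C)=O`, with C5 drawn with a negative formal charge and O1 with a positive one. The reacting atoms C5, H5 and C9 make a ring of three atoms at the saddle point.

Now the forecast. The forecaster pictured H5 crossing from C5 to C9 while the bond to the methyl carbon stretches. It reasoned that two strong bonds are traded for one new bond and a divalent carbon, so the cost should be very large. The forecaster thought that the oxygen next to C5 would ease this cost, but it expected that help to be too small to make the step easy. The forecaster also argued that the carbonyl group would compete for the oxygen lone pair. The forecaster expected the barrier to lie in the range of fragmentations that give carbenes. Since the products should lie very high, the forecaster concluded that the transition state would look like them. It expected H5 to be clearly detached from C5, and it expected the bond from C5 to the methyl carbon to be stretched well past its normal length.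

Then the calculation, geometry to begin with. The starting point has C5-H5 at 1.10 Å at the reactant end of the path and C9-C5 at 1.52 Å. At the saddle point the calculation gives 1.30 Å for C9-H5 and 1.28 Å for C5-H5 and 2.26 Å for C9-C5 at the transition state. The structure has a single imaginary frequency of 792i cm-1. On the make-up of that mode, of the stretching of the three forming and breaking bonds in the imaginary mode, C9-H5 makes up 59%, and of the stretching of the three forming and breaking bonds in the imaginary mode, C9-C5 makes up 6%.

A convention for what comes next: charges are IAO charges and bond orders are Wiberg bond orders in the IAO basis, at B3LYP-D3(BJ)/def2-SVP. The calculation gives a C9-H5 bond order of 0.43 at the transition state, and the bond order of C5-H5 at the transition state, 0.52, and that of C9-C5, 0.52, are about the same. For the bond to oxygen it gives a C5-O1 bond order of 1.12 at the transition state. As an overall gauge, on average the three forming and breaking bonds stand at 47% of their change in bond order. On C5 the calculation puts a charge of -0.04 e on C5 at the reactant end of the path and a charge of -0.17 e on C5 at the transition state.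

For the energies, unless something else is named, an energy here is an electronic energy at ωB97M-V/def2-TZVP on geometries from B3LYP-D3(BJ)/def2-SVP in the gas phase, and a barrier is counted from the minimum at the reactant end of the path. The calculation gives a barrier of 94.9 kcal/mol in electronic energy above the minimum at the reactant end of the path at ωB97M-V/def2-TZVP//B3LYP-D3(BJ)/def2-SVP in the gas phase. For the whole step it gives a reaction energy of 81.4 kcal/mol in electronic energy between the minima at the two ends of the path at ωB97M-V/def2-TZVP//B3LYP-D3(BJ)/def2-SVP in the gas phase.

Verdicts, item by item. On the height: the blind forecast of 88.0 kcal/mol for the barrier in electronic energy above the minimum at the reactant end of the path at ωB97M-V/def2-TZVP//B3LYP-D3(BJ)/def2-SVP in the gas phase came out 6.9 kcal/mol too low. On the hydrogen leaving C5: the blind forecast of 1.32 Å for C5-H5 at the transition state came out 0.04 Å too long, which counts as a hit. On the bond to the methyl carbon: the forecast of 2.05 Å for C9-C5 came out 0.21 Å too short. On the place of the saddle point along the path: the blind forecast that the transition state would be late does not hold: the transition state is central.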